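Question: in the step `CS[C:2](=[S:5])[O:6][C:9](C)(C)[CH:1](C)C>>CS[C:2]([SH:5])=[O:6].C[C:9](C)=[C:1](C)C`, which groups sit at the reacting atoms, and which bonds change between them?

As drawn, from left to right, this step is a Chugaev elimination.

The reactant `CS[C:2](=[S:5])[O:6][C:9](C)(C)[CH:1](C)C` is a single molecule, and its reacting atoms lie along one chain: S5, C2, O6, C9, C1, H1. C2 is a thiocarbonyl carbon. It carries a methylsulfanyl group, a double bond to S5 and a single bond to O6. O6 links C2 to C9. C9 is a tertiary carbon: it bears two methyl groups, O6 and C1, and it has no hydrogen. Its neighbour C1 bears two methyl groups and one hydrogen, H1. S5 and H1 stand at the two ends of the chain, with four heavy atoms between them.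

One bond forms and two break. H1-S5 is the new bond, and H1-C1 and C9-O6 break. C9-O6 is the link between the two products. On the side of C2, O6-C2 rises to a double bond and C2-S5 drops to a single bond. This gives `CS[C:2](=[O:6])[SH:5]`, in which C2 bears a double bond to O6 and S5 is now a thiol sulfur carrying the former H1. On the other side, C1-C9 rises to a double bond, which gives the alkene `C[C:9](C)=[C:1](C)C`. The four methyl groups on C1 and C9 and the methylsulfanyl group on C2 stay attached throughout. At the saddle point the reacting atoms H1, S5, C2, O6, C9 and C1 form a ring of six atoms.

Counted from the reactant at its lowest located minimum; in this class one molecule passes through the saddle point; all at B3LYP-D3(BJ)/def2-SVP in the gas phase, the geometries and harmonic frequencies too. Added here is the change in zero-point energy, the energy that a molecule's vibrations keep even at absolute zero. The barrier goes from 28.1 kcal/mol in electronic energy to 24.4 kcal/mol with zero-point energy: by -3.7 kcal/mol. 109 reactions counted for the class: a median correction of -4.5 kcal/mol, four in five between -5.2 kcal/mol and -3.6 kcal/mol. What to try on a further reaction of the class: take off 4.5 kcal/mol, allow a margin of 0.9 kcal/mol; at least four cases in five stayed inside that. 28.1 kcal/mol less 4.5 kcal/mol leaves 23.6 kcal/mol; computed: 24.4 kcal/mol; the gap, 0.8 kcal/mol, lies inside the margin.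

How often such an estimate holds was counted on some computed cases of the class; for further cases it may hold less often.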